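Look with me at `N#Cc1cccc(/[CH:1]=[CH:2]\[CH2:7][O:4][CH:9]=[CH2:3])c1` and read off what sits where. C1 carries the benzene ring, which bears a cyano group at the position meta to C1. C1 is double-bonded to C2, C2 is joined to the methylene carbon C7, and C7 hangs on the ether oxygen O4. On the other side of O4 you find C9, double-bonded to the terminal methylene carbon C3. What must happen to reach `N#Cc1cccc([C@@H:1]([CH2:3][CH:9]=[O:4])[CH:2]=[CH2:7])c1`? C3-C1 forms and O4-C7 breaks. Around them, C9-O4 rises to a double bond, which gives the aldehyde group, and C7-C2 rises to a double bond, which gives the vinyl group. C3-C9 drops to a single bond and C2-C1 drops to a single bond. How are the reacting atoms arranged at the saddle point? They form a ring of six atoms, and its shape in the optimised structure is boat.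

Now the question you came for: how high is the barrier? Before any value means something, you need its convention: the level is ωB97M-V/def2-TZVP//B3LYP-D3(BJ)/def2-SVP in the gas phase and the energies are given in electronic energy, unless something else is named; a barrier is counted from the reactant at its lowest located minimum. For this rearrangement the calculation finds a barrier of 41.1 kcal/mol in electronic energy above the reactant at its lowest located minimum at ωB97M-V/def2-TZVP//B3LYP-D3(BJ)/def2-SVP in the gas phase.

Is that the only value you can quote for this saddle point? Keep the geometries as they are and change the level alone: the barrier in electronic energy above the reactant at its lowest located minimum in the gas phase, always with the saddle point and the minima on both sides as optimised at B3LYP-D3(BJ)/def2-SVP, comes to 34.3 kcal/mol at B3LYP-D3(BJ)/def2-SVP, 32.3 kcal/mol at B3LYP-D3(BJ)/def2-TZVP, 40.6 kcal/mol at ωB97X-D/def2-TZVP and 41.1 kcal/mol at ωB97M-V/def2-TZVP.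

How does each stand against the geometry's own level? Take the change of basis set with the same functional: in electronic energy in the gas phase, the change from B3LYP-D3(BJ)/def2-SVP to B3LYP-D3(BJ)/def2-TZVP//B3LYP-D3(BJ)/def2-SVP lowers the barrier, counted from the reactant at its lowest located minimum, by 2.0 kcal/mol. Then take the change of functional as well: in electronic energy in the gas phase, the change from B3LYP-D3(BJ)/def2-SVP to ωB97X-D/def2-TZVP//B3LYP-D3(BJ)/def2-SVP raises the barrier, counted from the reactant at its lowest located minimum, by 6.3 kcal/mol.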